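A: The forecaster's first look went to the five-membered ring in this step: `CC(=O)c1ccc(-c2cc[c:2](-[c:8]3[n:6][o:9][c:1](=O)[o:3]3)s2)cc1>>CC(=O)c1ccc(-c2cc[c:2]([N:6]=[C:8]=[O:3])s2)cc1.O=[C:1]=[O:9]`.

B: What kind of step is that?

A: As drawn, from left to right, this step is a loss of carbon dioxide from a dioxazolone to an isocyanate (the Lossen type).

B: Which atoms sit where?

A: The ring runs C8, N6, O9, C1, O3 and back to C8. C1 carries a carbonyl oxygen outside the ring, and C8 carries the thiophene through C2. The thiophene also bears a phenyl ring with an acetyl group, and that part is the same on both sides of the arrow.

B: And the bonds that change?

A: Across the arrow C2-N6 forms, while C2-C8, N6-O9 and C1-O3 break. O9 and C1 leave with the carbonyl oxygen as carbon dioxide. C8 stays with N6 and O3 in the isocyanate.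

B: With only that to go on, what did the forecaster make of the height of the climb?

A: The forecaster reasoned that C2 would shift from C8 to N6 within the same step. It reasoned that an electron-rich thiophene carbon should migrate readily. The barrier should then not be very high. It judged that the ring should need heating but open cleanly.

B: And the transition state?

A: The forecaster pictured strong asynchrony. It expected N6-O9 to be essentially gone at that point. It expected C1-O3 to be stretched but still partly present as the carbon dioxide departed. C2 would only be starting toward N6, and C2-C8 would be lengthened but intact.

B: What did that mean for the position along the path?

A: The forecaster concluded that advanced bond breaking and lagging bond formation should balance out. The transition state should then be central.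

B: On to the calculation. What sits at the top of the path?

A: Here the level is ωB97M-V/def2-TZVP//B3LYP-D3(BJ)/def2-SVP in the gas phase, energies are told in electronic energy and a barrier is measured from the minimum at the reactant end of the path, save where something else is named. The saddle point carries a single imaginary frequency of 421i cm-1.

B: How high is it?

A: The calculation gives a barrier of 43.5 kcal/mol at ωB97M-V/def2-TZVP//B3LYP-D3(BJ)/def2-SVP in the gas phase, in electronic energy, above the minimum at the reactant end of the path. The blind forecast of 33.0 kcal/mol for the barrier in electronic energy above the minimum at the reactant end of the path at ωB97M-V/def2-TZVP//B3LYP-D3(BJ)/def2-SVP in the gas phase lies 10.5 kcal/mol under the calculated value.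

B: And the step from end to end?

A: The step as drawn comes with a reaction energy of -38.9 kcal/mol at ωB97M-V/def2-TZVP//B3LYP-D3(BJ)/def2-SVP in the gas phase, in electronic energy, between the minima at the two ends of the path.

B: Now the geometry at the saddle point, starting with C2-N6.

A: The optimised structure has C2-N6 at 2.11 Å at the transition state. The forecast of 2.20 Å for C2-N6 is 0.09 Å longer than the calculated value and counts as a hit. The path then arrives at C2-N6 at 1.36 Å at the product end of the path.

B: Next, the bond between C1 and O3?

A: The optimised structures have C1-O3 at 1.39 Å at the reactant end of the path and then C1-O3 at 2.05 Å at the transition state. The forecast of 1.80 Å for C1-O3 is 0.25 Å shorter than the calculated value.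

B: The other two bonds on the list?

A: The ring bond to oxygen on nitrogen appears as N6-O9 at 1.41 Å at the reactant end of the path and then N6-O9 at 1.94 Å at the transition state. The bond from the thiophene appears as C2-C8 at 1.44 Å at the reactant end of the path and then C2-C8 at 1.50 Å at the transition state.

B: Can the electrons be followed too?

A: By bond order is meant the Wiberg bond order in the IAO basis, by charge the IAO charge, at B3LYP-D3(BJ)/def2-SVP. Among the bonds that break, the bond order of C2-C8 at the transition state, 0.91, is larger than that of N6-O9, 0.35, and the bond order of N6-O9 at the transition state, 0.35, is larger than that of C1-O3, 0.24. The new bond stands at a bond order of 0.20 for C2-N6 at the transition state. In the ring, the saddle point also has a bond order of 1.47 for C8-O3 and a bond order of 1.65 for O9-C1.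

B: Where does the charge go?

A: On O3 the calculation has -0.30 e on O3 at the reactant end of the path and then -0.46 e on O3 at the transition state. On O9 it has -0.21 e on O9 at the reactant end of the path and then -0.31 e on O9 at the transition state.

B: And the motion across the saddle point?

A: Of the stretching of the four forming and breaking bonds in the imaginary mode, N6-O9 makes up 42%. In the same mode, of the stretching of the four forming and breaking bonds in the imaginary mode, C1-O3 makes up 38%.

B: Last question: how far has each bond come?

A: For the two bonds at C2, C2-N6 has made 16% of its change in bond order at the transition state, and C2-C8 has made 18% of its change in bond order. On the ring side, N6-O9 has made 65% of its change in bond order, and C1-O3 has made 75% of its change in bond order. The forecaster's guess that N6-O9 would be further broken than C1-O3 does not hold. On average the four forming and breaking bonds stand at 44% of their change in bond order. The blind forecast that the transition state would be central holds: the transition state is central.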